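The reaction to read: `C=[C:7](C)[C:9](=O)/[C:2](N)=[N:4]/C>>C=[C:7](C)[C:2]1(N)[N:4](C)[C:9]1=O`. A class here gathers steps in which the same bonds change; in this step a carbon-carbon bond forms, a carbon-nitrogen bond forms, a carbon-carbon bond breaks and a carbon-nitrogen double bond becomes a single bond; its fellow members are steps that start from one molecule, from a public data set, recomputed here. In the steps of one class the same bonds change and the same ones share an atom; the members have at most 10 non-hydrogen atoms.

Four bond changes have to happen: C2-C7 forms, C9-N4 forms, C9-C7 breaks, and C2-N4 drops to a single bond. All four fall on the same four atoms: C2, C7, C9 and N4. The two sides of the arrow are isomers, each with nine non-hydrogen atoms, and one molecule rearranges with nothing added or lost. The starting material is an open chain with a ketone at its centre. The carbonyl carbon C9 bears the oxygen and links C7 on one side to C2 on the other. C7 is an alkene carbon: it bears a methylene end through its double bond, and a methyl group. C2 is an amidine carbon: it bears an amino group and has its double bond to N4, and N4 bears a methyl group. In the drawing, C2 stands between C9 and N4, and C9 stands between C2 and C7. The product holds a new ring of three atoms: C2, N4 and C9. C2 is now a saturated carbon that bears the amino group and the alkenyl group of C7 beside its two ring bonds. C9 is a ring carbonyl carbon bonded to N4, and N4 is an amide-type nitrogen with three single bonds.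

In this class one molecule passes through the saddle point; its barriers here are measured from the minimum at the reactant end of the path, at B3LYP-D3(BJ)/def2-SVP, gas phase, on that level's own geometries and harmonic frequencies. Vibrations keep half a quantum each even at absolute zero: the zero-point energy; its change on the way to the saddle point goes into the barrier. This step's barrier is 97.3 kcal/mol in electronic energy and 94.4 kcal/mol with zero-point energy: a correction of -2.9 kcal/mol. Among 99 steps of this class the correction runs from -3.3 kcal/mol to -1.5 kcal/mol in four cases of five, with -2.4 kcal/mol as its median; the step told here lies inside that range. Taking 2.4 kcal/mol off the electronic barrier of each of these steps gave the one with zero-point energy to within 0.9 kcal/mol in at least four cases in five: the margin to keep. What the median correction gives here, 94.9 kcal/mol, misses the computed 94.4 kcal/mol by 0.5 kcal/mol: inside the margin.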